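The forecaster had the drawing and little else. It could see `N#Cc1ccc([C:8]2=[CH:5][CH2:9][S:1](=O)(=O)[CH2:3]2)cc1`, a five-membered ring that holds a sulfur with two oxygens on it. Going round the ring, S1 is joined to C3 and C9, C3 is joined to C8, C9 is joined to C5, and C8 and C5 share the double bond. C8 also carries the aryl ring, and the cyano group stands on that ring across from the carbon that joins it to C8. The forecaster was also told what changes: C9-S1 and C3-S1 break, C9-C5 rises to a double bond, C8-C3 rises to a double bond, and C5-C8 drops to a single bond. That leaves the diene `C=CC(=C)c1ccc(C#N)cc1` and sulfur dioxide, `O=S=O`. Sulfur departs with both its oxygens, and the four carbons stay in one chain. What the forecaster could not see was any length, any charge or any energy.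

The forecaster reasoned that the cost of the step would come from stretching two carbon-sulfur bonds at once while the end carbons turned. The two ends of the ring were not expected to behave alike. The forecaster reasoned, mistakenly, that density at C3 could spread onto C8 and into the aryl ring as C3-S1 stretched, and that the cyano group would take up some of it; C8 is the middle carbon of the allyl unit, so that density spreads to C5 instead. It reasoned, also mistakenly, that C9 would have only C5 beside it and no such relief; in fact density at C9 can spread through the C5-C8 double bond into the aryl ring. The forecaster concluded that C3-S1 would be the longer of the two bonds at the transition state; C9-S1 would stay the shorter. Each of them was given its own figure. For the height of the step, the forecaster reasoned that conjugation with the aryl ring would trim the cost somewhat. It judged that the leaving fragment would still be held close at the transition state and that the gain in entropy would help little. From these points the forecaster inferred a figure for the barrier. The forecaster pictured the four carbons still short of a flat diene and the sulfur dioxide still bent toward them; it concluded that the transition state would be central.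

Now to what the calculation gives. It locates a saddle point for this step, with a single imaginary frequency of 282i cm-1. The path has a single stage.

Take the bond to the methylene end beside C5 to begin with. The reactant has a C9-S1 distance of 1.84 Å at the reactant end of the path. The saddle point has a C9-S1 distance of 2.47 Å at the transition state. The forecast of 2.25 Å for C9-S1 came out 0.22 Å too short.

Then the bond on the other side of sulfur, the one toward the carbon next to the aryl-bearing C8. The reactant carries a C3-S1 distance of 1.84 Å at the reactant end of the path, and the saddle point carries a C3-S1 distance of 2.14 Å at the transition state. The forecast of 2.45 Å for C3-S1 came out 0.31 Å too long.

How much bonding is left at that point? Charges are IAO charges and bond orders are Wiberg bond orders in the IAO basis, at B3LYP-D3(BJ)/def2-SVP. The two bonds to sulfur stand at a bond order of 0.28 for C9-S1 at the transition state and a bond order of 0.45 for C3-S1. Along the carbon chain the computed structure has a bond order of 1.46 for C9-C5, a bond order of 1.28 for C8-C3 and a bond order of 1.42 for C5-C8. Sulfur itself starts with a charge of 1.92 e on S1 at the reactant end of the path, and the saddle point gives it a charge of 1.53 e on S1 at the transition state.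

Now the motion that carries the molecule over the saddle point: of the stretching of the two breaking bonds in the imaginary mode, C9-S1 makes up 51%. As for progress along each bond, C9-S1 has made 63% of its change in bond order at the transition state, and C3-S1 has made 42% of its change in bond order. C9-S1 is further along than C3-S1 at the transition state. The two breaking bonds have made 52% of their change in bond order on average at the transition state, and the computed structure has a synchronicity of 0.80 at the transition state. The blind forecast that the transition state would be central holds: the saddle point is central.

That leaves the energies. The level is ωB97M-V/def2-TZVP//B3LYP-D3(BJ)/def2-SVP in the gas phase and the energies are given in free energy (harmonic, 1 M), unless something else is named; a barrier is counted from the reactant at its lowest located minimum. For the ring going over to the diene and sulfur dioxide, the calculation has a reaction energy of 3.4 kcal/mol in free energy (harmonic, 1 M) between the separate, relaxed molecules of the two sides at ωB97M-V/def2-TZVP//B3LYP-D3(BJ)/def2-SVP in the gas phase.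

How high is the climb to the saddle point? On the geometries optimised at B3LYP-D3(BJ)/def2-SVP, the saddle point's and those of the minima on both sides, the barrier in free energy (harmonic, 1 M) above the reactant at its lowest located minimum in the gas phase comes to 17.3 kcal/mol at B3LYP-D3(BJ)/def2-SVP, 25.5 kcal/mol at M06-2X/6-311+G(d,p), 27.6 kcal/mol at M06-2X/6-31G(d), 24.7 kcal/mol at PBE0-D3(BJ)/def2-SVP and 31.3 kcal/mol at ωB97M-V/def2-TZVP. The blind forecast of 30.0 kcal/mol for the barrier in free energy (harmonic, 1 M) above the reactant at its lowest located minimum at ωB97M-V/def2-TZVP//B3LYP-D3(BJ)/def2-SVP in the gas phase came out 1.3 kcal/mol too low, which counts as a hit.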